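Start with the groups on the drawing, reacting atoms labelled: `CCO[C:3](/[CH:1]=[N:5]/C)=[C:6](\C)[CH3:8]>>CCO/[C:3](=[CH:1]/[NH:5]C)[C:6](C)=[CH2:8]`. As drawn, from left to right, this step is a [1,5] sigmatropic shift of hydrogen from a methyl group, cis to the imine carbon and facing the lone pair of nitrogen, to the nitrogen of a 1-azadiene, giving a dienamine. The reactant is a single open-chain molecule, and its reacting atoms run in a chain: N5, C1, C3, C6, C8. N5 is double-bonded to C1 and carries a methyl group. C1 is the imine carbon and bears one hydrogen. C3 bears an ethoxy group through its oxygen and is double-bonded to C6. C3-C1 is the single bond between the two double bonds of the reactant. C6 carries two methyl groups, and C8 is the carbon of the one that holds H8. H8 and N5 stand at opposite ends of that five-atom chain. The product is an isomer of the reactant, again one open-chain molecule: the dienamine, in which N5 is an amine nitrogen bearing the former H8 and C8 is a terminal methylene carbon. New on the product side is the bond H8-N5. Gone from it is the bond H8-C8. C8-C6 rises to a double bond, and C3-C1 rises to a double bond. C6-C3 drops to a single bond, and C1-N5 drops to a single bond. A single level serves throughout, B3LYP-D3(BJ)/def2-SVP in the gas phase, for geometries and harmonic frequencies too; each reaction energy is the difference between the reactant and the product, each at its lowest located minimum: what the product side has, less what the reactant side has; in this class one molecule becomes another; 298.15 K, every species an ideal gas at 1 atm. This step's reaction energy: 6.0 kcal/mol in electronic energy, 7.7 kcal/mol in free energy; the correction is +1.7 kcal/mol. The entropy term alone comes to +1.0 kcal/mol: as many molecules leave as entered, and what changes is mostly vibration; the rest of the correction, +0.7 kcal/mol, is zero-point energy and thermal enthalpy. Class aside, over 14,077 computed steps in which one molecule becomes another, none larger than 26 non-hydrogen atoms, the corrections centre on a median of 0.0 kcal/mol, with four in five between -1.7 kcal/mol and +2.8 kcal/mol; so a step of no known class is estimated by its electronic reaction energy unchanged, with 2.8 kcal/mol as the margin. +1.2 kcal/mol is the median correction of 71 counted steps of this one class; four in five of them lie from +0.7 kcal/mol to +2.0 kcal/mol; this step lies inside that range. The finer rule puts the reaction energy in free energy of a further step of the class at its electronic reaction energy plus 1.2 kcal/mol, margin 0.8 kcal/mol, that range's farthest reach from its median; what the margin covers is the correction's spread, not the error of a reaction energy. This step by the coarser rule: 6.0 kcal/mol unchanged, against 7.7 kcal/mol from the calculation, a gap of 1.7 kcal/mol, inside that rule's margin of 2.8 kcal/mol. By the class's median, 6.0 kcal/mol plus 1.2 kcal/mol, the estimate for this step is 7.2 kcal/mol: a gap of 0.5 kcal/mol to the computed 7.7 kcal/mol, inside the class's margin of 0.8 kcal/mol; the nearer estimate is the class's.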